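`CO[C@H:8]1[C:2](=O)[CH:7]=[C:6]1c1cccc(F)c1`

C2-C8 breaks, C2-C7 rises to a double bond, C6-C8 rises to a double bond and C7-C6 drops to a single bond; no bond forms between atoms that were unconnected in the reactant, and this single step, `CO[C@H:8]1[C:2](=O)[CH:7]=[C:6]1c1cccc(F)c1>>CO/[CH:8]=[C:6](/c1cccc(F)c1)[CH:7]=[C:2]=O`, turns a ring into an open chain. The reactant, `CO[C@H:8]1[C:2](=O)[CH:7]=[C:6]1c1cccc(F)c1`, is a four-membered carbocycle with a ketone in the ring and one carbon-carbon double bond. Going round that ring, the carbonyl carbon C2 is joined to C8, C8 to C6, C6 to C7, and C7 back to C2. C2 carries the carbonyl oxygen and has no other substituent. C8 stands next to the carbonyl carbon and is the one stereocentre as drawn; it bears a hydrogen and a methoxy group. C6 bears the aryl group, a phenyl ring with fluorine meta to the point of attachment. C7 bears one hydrogen and lies between C2 and C6.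

The product, `CO/[CH:8]=[C:6](/c1cccc(F)c1)[CH:7]=[C:2]=O`, is an open chain of four carbons in the order C8, C6, C7, C2, with the oxygen at the C2 end. The methoxy group stays on C8, which keeps its hydrogen and is no longer a stereocentre. The aryl group stays on C6, which now stands inside the chain. C7 keeps its hydrogen and links C6 to C2. C2 remains bonded to the oxygen and is now a two-coordinate carbon at the centre of a cumulated unit. The fluorine, the aryl ring and the methoxy group take part in none of the bond changes as drawn.

As drawn, this reaction is an electrocyclic ring opening of a cyclobutenone to a vinylketene; a card of that class is counted over 59 such reactions that we have computed ourselves, each with a path that joins its two ends; all of them have an aryl or hetaryl group as their varied group. At ωB97M-V/def2-TZVP//B3LYP-D3(BJ)/def2-SVP in the gas phase, all energies are electronic; a barrier counts from the minimum at the reactant end of the path. The card's median barrier is 29.2 kcal/mol, and eight of ten of its barriers lie between 24.1 kcal/mol and 37.2 kcal/mol. As an estimate for a member left out, the median of the others has a mean absolute error of 4.5 kcal/mol; for 20% of the members it lies within two kcal/mol. Made without this reaction, the estimate is 29.1 kcal/mol. The calculation gives a barrier of 37.2 kcal/mol. That lies at the upper edge of the span of the card's middle eight tenths. The estimate is 8.1 kcal/mol too low; this miss is larger than the card's mean error, 4.5 kcal/mol. At the saddle point, C2-C8 measures 2.11 Å to 2.17 Å in eight of ten of the card's reactions, 2.13 Å by the card's estimate and 2.11 Å in the calculation. As judged by how far its bonds have changed, the saddle point is central.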